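`CC(C)O/[CH:1]=[CH:2]\[CH2:6][O:8][C:3]#[N:9]>>CC(C)O[C@@H:1]([CH:2]=[CH2:6])[N:9]=[C:3]=[O:8]`

`c1cc(/[CH:1]=[CH:2]\[CH2:6][O:8][C:3]#[N:9])ccn1>>c1cc([C@@H:1]([N:9]=[C:3]=[O:8])[CH:2]=[CH2:6])ccn1`

The two reactions drawn here belong to one class: read from left to right, each is a [3,3]-sigmatropic rearrangement of an allylic cyanate or thiocyanate to an isocyanate or isothiocyanate.

The reacting chain is the same in the isopropoxy member and the 4-pyridyl member. Each starts as an allylic cyanate: C1 and C2 are joined by a double bond, C2 carries the methylene carbon C6, C6 holds O8, and O8 is bonded to C3, the carbon of the cyano group, which ends in N9. In both reactions the new bond N9-C1 forms and the bond O8-C6 breaks. Along the chain, C2-C1 drops to a single bond, C6-C2 rises to a double bond, C3-O8 rises to a double bond, and N9-C3 goes from triple to double. At the transition state the reacting atoms form a ring of six atoms. The one group that is changed sits on C1, an atom that gains a bond: the isopropoxy member has the isopropoxy group there, bonded to C1 through its oxygen, and the 4-pyridyl member has a pyridine ring, bonded to C1 through the ring carbon opposite the ring nitrogen. Each product is an allylic isocyanate: C1 holds N9, the changed group, a hydrogen and a vinyl group made of C2 and C6, and N9, C3 and O8 make up the isocyanate group.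

Electronic energy and the level B3LYP-D3(BJ)/def2-SVP hold for every barrier here; the two barriers have one kind of zero: the reactant at its lowest located minimum; the energies in both media rest on the geometries optimised in the gas phase; two barriers that lie 1.0 kcal/mol or less apart count as too close to call.

In the gas phase the barrier is 9.3 kcal/mol for the isopropoxy member and 15.4 kcal/mol for the 4-pyridyl member; the isopropoxy member's is the lower by 6.1 kcal/mol.

In a conductor-like polarizable continuum model of toluene one finds a barrier of 7.5 kcal/mol for the isopropoxy member and of 14.9 kcal/mol for the 4-pyridyl member; between the two lies a gap of 7.4 kcal/mol, the isopropoxy member being the lower.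

The barriers move by -1.8 kcal/mol for the isopropoxy member and by -0.5 kcal/mol for the 4-pyridyl member between the gas phase and the conductor-like model of toluene; the gap, the 4-pyridyl member's barrier less the isopropoxy member's, goes from +6.1 kcal/mol to +7.4 kcal/mol: a move of 1.3 kcal/mol.

Among 206 counted pairs that 148 reactions of the class form, the sizes of the moves have these medians: 0.6 kcal/mol for a barrier, 0.4 kcal/mol for a gap; for eight of ten gaps the move is 1.1 kcal/mol or less; 141 of the pairs have a gap that is called in the gas phase: in the conductor-like model of toluene the order is kept in 137 of these, turned round in none and too close to call in 4; the count holds this pair too.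

When a further pair of the class is taken up, what the gap is in the gas phase serves as the estimate in the conductor-like model of toluene, and 1.1 kcal/mol is what eight of ten keep within; a single barrier moves further, though by less than twice as much: 0.6 kcal/mol in the median against 0.4 kcal/mol; none of these numbers says how accurate the continuum model is.

This pair's own move of the gap, 1.3 kcal/mol, lies beyond the 1.1 kcal/mol of eight in ten; and the order stands: the lower barrier is the isopropoxy member's in the gas phase and in the conductor-like model of toluene.

How often such an estimate holds was counted on some computed cases of the class; for further cases it may hold less often.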